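Look at `O=[S:7]1(=O)[CH2:3][CH:5]=[CH:4][C@@H:2]1C1CC1>>O=[S:7]=O.C1CC1/[CH:2]=[CH:4]\[CH:5]=[CH2:3]`: what strikes the eye is a five-membered ring of four carbons and one sulfur, with two oxygens on the sulfur and a cyclopropyl group on C2. The forecaster thought at once of sulfur dioxide leaving as a unit, with C2-S7 and C3-S7 both breaking in one transition state.

The step drawn here, read from left to right, is a cheletropic loss of sulfur dioxide from a 3-sulfolene to a diene.

The drawing shows what the carbons must do. Sulfur is bonded to both C2 and C3, and the double bond of the ring lies between C4 and C5, the two carbons that stand between those ends. C3-C5 rises to a double bond, C4-C2 rises to a double bond, and C5-C4 drops to a single bond. The new diene runs along C2, C4, C5 and C3, with the cyclopropyl group on C2 at one end and a plain methylene group at the other.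

The forecaster reasoned that two new pi bonds in conjugation and the release of very stable sulfur dioxide should pay for the step; it thought the cost would lie in stretching two fairly strong carbon-sulfur bonds at once. The forecaster argued that the cyclopropyl group on C2 should lower the barrier slightly, because a group with some conjugative ability should stabilise the partial radical or cationic character growing at C2. The forecaster inferred a single figure for the barrier from this balance. It reasoned that C2, as the better stabilised end, should let C2-S7 stretch further than C3-S7. The forecaster guessed a separate length for each of the two bonds. The forecaster pictured both bonds as stretched and the diene as still incomplete at the top of the climb, and it concluded that the transition state should be central.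

Now to the calculation, and to how its energies are counted: unless something else is named, an energy here is an electronic energy at ωB97M-V/def2-TZVP on geometries from B3LYP-D3(BJ)/def2-SVP in the gas phase, and a barrier is counted from the reactant at its lowest located minimum. How high is the climb? The calculation assigns this step a barrier in electronic energy above the reactant at its lowest located minimum at ωB97M-V/def2-TZVP//B3LYP-D3(BJ)/def2-SVP in the gas phase that comes to 36.0 kcal/mol. The blind forecast of 33.0 kcal/mol for the barrier in electronic energy above the reactant at its lowest located minimum at ωB97M-V/def2-TZVP//B3LYP-D3(BJ)/def2-SVP in the gas phase came out 3.0 kcal/mol too low. The overall balance of the step is a reaction energy in electronic energy between the separate, relaxed molecules of the two sides at ωB97M-V/def2-TZVP//B3LYP-D3(BJ)/def2-SVP in the gas phase that comes to 16.9 kcal/mol. The guess that the new pi bonds and the release of sulfur dioxide would pay for the step does not hold in electronic energy at this level: the step is uphill.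

What happens to the two carbon-sulfur bonds? The optimised ring starts from a C3-S7 distance of 1.84 Å at the reactant end of the path and a C2-S7 distance of 1.86 Å. The bond on the methylene side reaches a C3-S7 distance of 2.21 Å at the transition state. The forecast of 2.26 Å for C3-S7 came out 0.05 Å too long, which counts as a hit. On the side of the cyclopropyl group comes a C2-S7 distance of 2.46 Å. The forecast of 2.42 Å for C2-S7 came out 0.04 Å too short, which counts as a hit.

Lengths are one measure and bond orders another, and here the bond orders are of Wiberg's kind, in the IAO basis and the charges are IAO charges, at B3LYP-D3(BJ)/def2-SVP. The two carbon-sulfur bonds stand at a bond order of 0.41 for C3-S7 at the transition state and a bond order of 0.28 for C2-S7. What of the carbon framework that becomes the diene? Its three bonds show a bond order of 1.32 for C3-C5, a bond order of 1.35 for C4-C2 and a bond order of 1.53 for C5-C4.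

How does the charge on the atoms respond? The sulfur atom goes from 1.89 e on S7 at the reactant end of the path to 1.50 e on S7 at the transition state. The methylene carbon goes from -0.44 e on C3 at the reactant end of the path to -0.35 e on C3 at the transition state.

How far have the bonds come? C3-S7 has made 47% of its change in bond order, and C2-S7 has made 62% of its change in bond order. The two breaking bonds have made 54% of their change in bond order on average, and the calculation adds a synchronicity of 0.87 at the transition state. Along the path the bonds change in one stage. As for the position along the path, the blind forecast that the transition state would be central holds: the transition state is central.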